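In `C[C@H:1]([C:6](CC#N)=[O:7])[Si:8](C)(C)C>>C/[CH:1]=[C:6](\CC#N)[O:7][Si:8](C)(C)C`, the bond Si8-O7 has to be made and the bond Si8-C1 has to be broken.

As drawn, from left to right, this step is a 1,3-shift of a silyl group from carbon to oxygen.

What is the starting molecule? The reactant `C[C@H:1]([C:6](=[O:7])CC#N)[Si:8](C)(C)C` is a ketone. Its carbonyl carbon C6 is doubly bonded to O7 and singly bonded to C1 on one side and to a cyanomethyl group on the other. C1 is a stereocentre as drawn, and its four partners are a hydrogen, a methyl group, C6 and Si8. Si8 bears three methyl groups, so the whole group on C1 is a trimethylsilyl group.

What is the end of the step? The product `C/[CH:1]=[C:6](\CC#N)[O:7][Si:8](C)(C)C` is a silyl enol ether. C1 and C6 are now joined by a double bond. C1 has kept its hydrogen and its methyl group, and C6 has kept its cyanomethyl group. O7 is singly bonded to C6 and also bonded to Si8, which still bears its three methyl groups. The double bond is drawn with a defined geometry, while the stereocentre at C1 of the reactant is gone.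

Which atoms take part? There are four: C1, C6, O7 and Si8. The chain C1, C6, O7 is the path that the silyl group crosses, with C6 in the middle. Si8 stands on one end of that chain in the reactant and on the other end in the product.

What becomes of the bonds inside the chain? C1-C6 rises to a double bond. C6-O7 drops to a single bond. With the bond that forms and the bond that breaks, that makes four changes at these four atoms.

What stands next to the reacting atoms and stays as it is? On C1 that is the methyl group and the hydrogen, on C6 the cyanomethyl group, with its cyano group one methylene away from C6, and on Si8 the three methyl groups.

How high is the path, and where along it does the saddle point lie among steps of this kind?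

At B3LYP-D3(BJ)/def2-SVP in the gas phase: electronic energies, counted from the minimum at the reactant end of the path; a bond's progress is the share made of its change in Wiberg bond order between the path's two ends. This step's barrier is 32.9 kcal/mol and its reaction energy -11.4 kcal/mol. The saddle point has Si8-O7 at 2.04 Å (bond order 0.36) and Si8-C1 at 2.32 Å (bond order 0.32). On the mean the two forming and breaking bonds have come 53% of their way at the saddle point; the 56 steps of its class computed alike show a median of 54%, eight of ten between 52% and 55%: this step lies at the lower edge of that span, within a point of its end. Up to a reaction energy of -7.7 kcal/mol, their median, these steps make up the more downhill half, with saddle points at a median of 54%; the other half at 54%: within a point of each other: in this class the two halves do not part; this step is of the more downhill half. Three classes, computed alike and ordered by their median reaction energies, each with that median and, behind it, the median of how far the bonds have come at its saddle points: 205 steps of the kind a Curtius rearrangement: -47.6 kcal/mol, 34%; this step's own class, 56 steps: -7.7 kcal/mol, 54%; 45 steps of the kind a 1,3-silyl shift of an allylsilane: +4.2 kcal/mol, 52%. A next step of this step's class has 2 points to allow for around the class's median: eight of ten or more of its steps keep within that. At the more reliable ωB97M-V/def2-TZVP the median reaction energy for the Curtius rearrangement would be about -56 kcal/mol in place of -47.6 kcal/mol.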